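`Brc1ccc([C:8]#[N+:2][S-:6])cc1.C[C:4]#[C:5]Br`

Three substituents sit on the reacting atoms: a para-bromophenyl group on C8 of the first molecule, a methyl group on C4 and a bromine atom on C5 of the second. The step as drawn is `Brc1ccc([C:8]#[N+:2][S-:6])cc1.C[C:4]#[C:5]Br>>C[c:4]1[c:8](-c2ccc(Br)cc2)[n:2][s:6][c:5]1Br`. As drawn, from left to right, this step is a 1,3-dipolar cycloaddition of a nitrile sulfide to an alkyne. The nitrile sulfide is a chain of three atoms, C8, N2 and S6, with a triple bond between C8 and N2, a formal positive charge on N2 and a formal negative charge on S6. Its partner is a bromoalkyne, a three-carbon chain whose C4-C5 triple bond ends in the bromine atom. The right side holds a single molecule, an isothiazole: a five-membered ring of C4, C8, N2, S6 and C5, with no formal charge. Two bonds are new: C8-C4 joins the aryl-bearing carbon to the methyl-bearing alkyne carbon, and S6-C5 joins sulfur to the bromine-bearing carbon. No bond is gone between any two atoms: C8-N2 and C4-C5, each drawn triple on the left, stand as ring bonds on the right. Neither N2 nor S6 carries a substituent in the ring. The comparison is of electronic energies in the gas phase; a reaction energy is the difference between the separate, relaxed molecules of the two sides; one set of geometries, optimised at B3LYP-D3(BJ)/def2-SVP, serves both levels. From M06-2X/def2-TZVP to ωB97M-V/def2-TZVP this step's reaction energy goes from -80.2 kcal/mol to -88.0 kcal/mol, a shift of -7.8 kcal/mol. Among the 396 steps counted for this class, the median shift is -6.8 kcal/mol, with eight of ten between -7.8 kcal/mol and -5.9 kcal/mol; this step is among those counted and lies at the lower end of that span. For a further step of this class, the reaction energy at ωB97M-V/def2-TZVP is estimated as the one at M06-2X/def2-TZVP less 6.8 kcal/mol, usually to within 1.0 kcal/mol, that span's farthest reach from its median; what the margin covers is the shift's spread among the counted steps, not the error of either level. On this step: -80.2 kcal/mol less 6.8 kcal/mol gives -87.0 kcal/mol, against -88.0 kcal/mol at ωB97M-V/def2-TZVP, 1.0 kcal/mol away, inside the margin.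

How often such an estimate holds was counted on some computed cases of the class; for further cases it may hold less often.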